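At the reacting atoms the drawing `[CH:7]#[N+:3][CH2-:4].COC(=O)[C:2]1=[CH:8]C(=O)C=CC1=O>>COC(=O)[C@@:2]12C(=O)C=CC(=O)[C@@H:8]1[CH2:4][N:3]=[CH:7]2` places an ester group on C2, one hydrogen on C8, one hydrogen on C7 and two hydrogens on C4. The step drawn here, read from left to right, is a 1,3-dipolar cycloaddition of a nitrile ylide to an alkene.

The ylide `[CH:7]#[N+:3][CH2-:4]` has three heavy atoms in the sequence C7, N3, C4, with a triple bond between the carbon C7 and the nitrogen N3; N3 bears a formal positive charge and the methylene end C4 a formal negative charge. The alkene partner `COC(=O)[C:2]1=[CH:8]C(=O)C=CC1=O` is a quinone, a six-membered ring with two ketone carbonyl groups at opposite positions, and C2 and C8 are the two ring carbons of the double bond that reacts. Each of C2 and C8 has a ring carbonyl carbon attached, so C2 bears two carbonyl groups, the ester's and the ring's, and C8 bears one.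

The product `COC(=O)[C@:2]12[CH:7]=[N:3][CH2:4][C@H:8]1C(=O)C=CC2=O` is a single molecule with no formal charges. C7-C2 forms and C4-C8 forms, and these two new bonds close a five-membered ring of C2, C8, C4, N3 and C7, fused to the six-membered ring at C2 and C8. C2-C8 drops to a single bond. The carbon-nitrogen triple bond of the ylide appears as a carbon-nitrogen double bond in the new ring. No bond is drawn as broken. C2 is a quaternary centre in the product, and both C2 and C8 are drawn as stereocentres.

The geometries, the harmonic frequencies and the energies all come from one level, B3LYP-D3(BJ)/def2-SVP in the gas phase; for both reaction energies the reactant side's energy is taken off the product side's: a difference between the separate, relaxed molecules of the two sides; in this class two molecules become one. The electronic reaction energy of this step, -67.3 kcal/mol, becomes -61.6 kcal/mol with zero-point energy: the correction amounts to +5.7 kcal/mol. Every vibration keeps some energy even at absolute zero, its zero-point energy; where two molecules join, part of their translation and rotation turns into new vibrations, which add to the product side's zero-point energy. Class aside, over 22,029 computed steps in which two molecules become one, none larger than 28 non-hydrogen atoms, the correction has a median of +4.5 kcal/mol, and four in five lie between +3.4 kcal/mol and +5.6 kcal/mol; for a step whose class is not counted, that gives: electronic reaction energy plus 4.5 kcal/mol, margin 1.1 kcal/mol. That count is mostly of cycloadditions, though, and a whole class of any kind can lie outside its margin. Narrowed to this class (262 counted steps) the median correction is +6.1 kcal/mol and four in five fall between +5.6 kcal/mol and +6.6 kcal/mol; this step lies inside that range. The reaction energy with zero-point energy of a further step of this class is estimated by its electronic reaction energy plus 6.1 kcal/mol, the margin being 0.5 kcal/mol (how far that range reaches from its median); a margin here is on the correction alone, not on the reaction energy's own accuracy. For this step the coarser estimate is -62.8 kcal/mol, the computed value -61.6 kcal/mol: 1.2 kcal/mol away, outside the coarser rule's margin of 1.1 kcal/mol. With the class's median instead, -67.3 kcal/mol plus 6.1 kcal/mol makes -61.2 kcal/mol, 0.4 kcal/mol away from the computed -61.6 kcal/mol, inside the class's margin of 0.5 kcal/mol; the nearer estimate is the class's. On the same geometries the more reliable ωB97M-V/def2-TZVP gives this step an electronic reaction energy of -74.5 kcal/mol.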